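`O=[c:7]1[o:9][c:6](-c2ccc(-c3cc(F)cc(F)c3)o2)[n:2][s:1]1`

Two bonds must break, C6-O9 and S1-C7, in the reaction as drawn: `O=[c:7]1[o:9][c:6](-c2ccc(-c3cc(F)cc(F)c3)o2)[n:2][s:1]1>>O=[C:7]=[O:9].Fc1cc(F)cc(-c2ccc([C:6]#[N+:2][S-:1])o2)c1`. As drawn, from left to right, this step is a loss of carbon dioxide from a 1,3,4-oxathiazol-2-one to a nitrile sulfide. The ring of the reactant has five members: S1 is bonded to N2, N2 to C6, C6 to O9, O9 to C7, and C7 to S1. C7 carries an exocyclic carbonyl oxygen that bears no label, so C7 is bonded to three heteroatoms: S1, O9 and that carbonyl oxygen. C6 lies between N2 and O9 and carries the one carbon substituent of the ring, a furan. This furan is joined to C6 through a carbon next to its own oxygen. The carbon on the other side of that oxygen carries a phenyl ring with two fluorine atoms, both meta to the bond that links phenyl to furan. N2 and S1 bear no substituent; each is bonded to its two ring neighbours alone. The reactant is drawn with no formal charges. No bond of the furan or the phenyl ring stands among those that change.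

Breaking C6-O9 and S1-C7 opens the ring at two places and divides it into two fragments: C7, O9 and the carbonyl oxygen on one side, and C6, N2 and S1 with the furan substituent on the other. No new connection between atoms is drawn, and the nitrogen-sulfur bond is present on both sides of the arrow. In carbon dioxide, C7-O9 rises to a double bond, so C7 bears two double bonds to oxygen. In the other product, C6-N2 rises to a triple bond, and C6 bears the furan substituent and N2. N2 carries a formal positive charge, and S1, bonded to nitrogen alone, carries a formal negative charge at the end of the chain.

Both barriers count from the reactant at its lowest located minimum, at B3LYP-D3(BJ)/def2-SVP, with geometries and harmonic frequencies of that level, as an ideal gas at 298.15 K and 1 atm; in this class one molecule passes through the saddle point. The Gibbs free energy of activation is the electronic barrier plus the changes in zero-point energy and thermal enthalpy, plus the entropy term, which is minus the temperature times the change in entropy. The barrier goes from 35.4 kcal/mol in electronic energy to 31.4 kcal/mol in free energy: by -4.0 kcal/mol. The entropy term alone comes to -2.4 kcal/mol: a single molecule keeps its translation and nearly all its rotation on the way to the saddle point. Four in five of 197 counted reactions of the class show a correction from -4.0 kcal/mol to -2.9 kcal/mol, median -3.4 kcal/mol; here it lies at the lower end of that range. A margin of 0.6 kcal/mol around the electronic barrier less 3.4 kcal/mol took in at least four in five of these reactions: keep it for a further reaction. For this reaction the median correction gives 32.0 kcal/mol, the computed barrier 31.4 kcal/mol: a gap of 0.6 kcal/mol, inside the margin. B3LYP-D3(BJ)/def2-SVP puts this step's electronic barrier too low: on the same geometries ωB97M-V/def2-TZVP gives 43.9 kcal/mol.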